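`O=[c:9]1[o:4][c:2](-c2ccc(-c3ccccc3F)o2)[n:1][s:7]1`

Which molecules stand on each side of this step, and which bonds between the labelled atoms are gone on the product side?

As drawn, a furan ring sits on C2 and a carbonyl oxygen on C9 of the reactant `O=[c:9]1[o:4][c:2](-c2ccc(-c3ccccc3F)o2)[n:1][s:7]1`. The whole step reads `O=[c:9]1[o:4][c:2](-c2ccc(-c3ccccc3F)o2)[n:1][s:7]1>>O=[C:9]=[O:4].Fc1ccccc1-c1ccc([C:2]#[N+:1][S-:7])o1`. As drawn, from left to right, this step is a loss of carbon dioxide from a 1,3,4-oxathiazol-2-one to a nitrile sulfide.

The reactant holds one five-membered ring of C9, O4, C2, N1 and S7. C9 has O4 and S7 as its ring neighbours and carries the exocyclic oxygen. C2 stands between O4 and N1. The furan ring is joined to C2 through a carbon next to the furan oxygen. The carbon on the other side of that oxygen carries a phenyl ring, and this phenyl ring has a fluorine on the carbon beside the link between the two rings. S7 has only N1 and C9 as neighbours, and N1 has only C2 and S7. None of the five ring atoms carries a hydrogen.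

The product side has two molecules. `O=[C:9]=[O:4]` is carbon dioxide, with C9 at its centre and O4 as one of its two doubly bonded oxygens. `Fc1ccccc1-c1ccc([C:2]#[N+:1][S-:7])o1` is the nitrile sulfide, an open chain of C2, N1 and S7 on the furan ring. C2-N1 is drawn as a triple bond, N1 has a formal positive charge and S7 a formal negative charge.

Two bonds break, C2-O4 and S7-C9. No bond on the product side joins two atoms that were apart in the reactant.

A reaction energy is the difference between the separate, relaxed molecules of the two sides; all energies are electronic energies in the gas phase; one set of geometries, optimised at B3LYP-D3(BJ)/def2-SVP, serves both levels. This step's reaction energy reads 13.2 kcal/mol at B3LYP-D3(BJ)/def2-SVP and 21.9 kcal/mol at ωB97M-V/def2-TZVP: the reaction energy shifts by +8.7 kcal/mol. Within the class, over 261 counted steps, the same change of level shifts the reaction energy by +7.5 kcal/mol in the median, by +6.1 kcal/mol to +9.0 kcal/mol in eight of ten; this step is among those counted and lies inside that span. On a further step of the class, the reaction energy at ωB97M-V/def2-TZVP is estimated as the one at B3LYP-D3(BJ)/def2-SVP plus 7.5 kcal/mol; the margin is 1.5 kcal/mol (how far the span above reaches from its median); what the margin covers is the shift's spread among the counted steps, not the error of either level. Worked on this step, 13.2 kcal/mol plus 7.5 kcal/mol makes 20.7 kcal/mol; the calculation at ωB97M-V/def2-TZVP has 21.9 kcal/mol; 1.2 kcal/mol apart, inside the margin.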